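Let us start at the board with the reactant, `C[C:2](=O)[NH:8]/[C:1](O)=[CH:3]\O`. The nitrogen N8 carries one hydrogen and sits between two carbons. On one side is C2, the carbonyl carbon of an acetyl group, with its methyl group and its oxygen. On the other side is C1, which bears a hydroxyl group and is drawn with a double bond to C3. C3 in turn holds a hydrogen and a hydroxyl group of its own.

Now we draw the product next to it, `[H]/[N:8]=[C:1](\O)[CH:3](O)[C:2](C)=O`. The acetyl group has left the nitrogen and is attached to carbon. Reading the changes bond by bond: N8-C2 breaks, and C2-C3 forms. N8-C1 rises to a double bond, while C1-C3 drops to a single bond. The hydrogen stays on N8, and both hydroxyl groups stay where they are. So the acetyl carbon travels from one end of the chain N8, C1, C3 to the other end.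

At the saddle point the reacting atoms C2, N8, C1 and C3 form a ring of four atoms. The saddle point and the minima on both sides of it are optimised at B3LYP-D3(BJ)/def2-SVP, and each further level is a single point on those structures.

What do we want to know? How high is the climb for this acetyl shift, and how far does the number differ between these levels?

We fix the convention before any energy goes on the board: barriers are counted from the minimum at the reactant end of the path; unless something else is named they are given in electronic energy, in the gas phase, at B3LYP-D3(BJ)/def2-SVP.

For the geometry's own level, the calculation finds a barrier of 43.5 kcal/mol in electronic energy above the minimum at the reactant end of the path at B3LYP-D3(BJ)/def2-SVP in the gas phase. Taking the dispersion term away, we write down a barrier of 43.3 kcal/mol in electronic energy above the minimum at the reactant end of the path at B3LYP/def2-SVP//B3LYP-D3(BJ)/def2-SVP in the gas phase. Next on the board comes a barrier of 45.3 kcal/mol in electronic energy above the minimum at the reactant end of the path at M06-2X/def2-TZVP//B3LYP-D3(BJ)/def2-SVP in the gas phase. The fourth entry is a barrier of 43.4 kcal/mol in electronic energy above the minimum at the reactant end of the path at ωB97M-V/def2-TZVP//B3LYP-D3(BJ)/def2-SVP in the gas phase.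

The reaction energies get their own corner. We begin with a -6.9 kcal/mol reaction energy in electronic energy between the minima at the two ends of the path at B3LYP-D3(BJ)/def2-SVP in the gas phase. Beside it stands a -6.9 kcal/mol reaction energy in electronic energy between the minima at the two ends of the path at B3LYP/def2-SVP//B3LYP-D3(BJ)/def2-SVP in the gas phase. Then we have a -6.8 kcal/mol reaction energy in electronic energy between the minima at the two ends of the path at M06-2X/def2-TZVP//B3LYP-D3(BJ)/def2-SVP in the gas phase. The computed value to close this corner is a -8.9 kcal/mol reaction energy in electronic energy between the minima at the two ends of the path at ωB97M-V/def2-TZVP//B3LYP-D3(BJ)/def2-SVP in the gas phase.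

Now the shifts of the barrier, in the same order of levels. In electronic energy in the gas phase, the change from B3LYP-D3(BJ)/def2-SVP to B3LYP/def2-SVP//B3LYP-D3(BJ)/def2-SVP moves the barrier, counted from the minimum at the reactant end of the path, by 0.1 kcal/mol, which counts as about the same. In electronic energy in the gas phase, the change from B3LYP-D3(BJ)/def2-SVP to M06-2X/def2-TZVP//B3LYP-D3(BJ)/def2-SVP raises the barrier, counted from the minimum at the reactant end of the path, by 1.8 kcal/mol. In electronic energy in the gas phase, the change from B3LYP-D3(BJ)/def2-SVP to ωB97M-V/def2-TZVP//B3LYP-D3(BJ)/def2-SVP moves the barrier, counted from the minimum at the reactant end of the path, by 0.0 kcal/mol, which counts as about the same.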